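Four bonds change in `CC(C)(C)[C@@H:1]1[O:7][C:4](=O)[C:5]1(C)C>>CC(C)(C)[CH:1]=[O:7].C[C:5](C)=[C:4]=O`: C5-C1 breaks, O7-C4 breaks, C5-C4 rises to a double bond and C1-O7 rises to a double bond. Nothing new forms between atoms that start out unconnected, and every change lies within one ring.

The reactant `CC(C)(C)[C@@H:1]1[O:7][C:4](=O)[C:5]1(C)C` is a four-membered ring. Going round it from C1, the ring passes through O7, C4 and C5 and closes back on C1. C1 bears a hydrogen and a tert-butyl group and is the one stereocentre of the molecule. O7 is the ring oxygen, joined to C1 and to C4. C4 is the carbonyl carbon with its exocyclic oxygen, so the ring is a cyclic ester. C5 is a quaternary carbon carrying two methyl groups.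

The two bonds that break share no atom, so cutting them divides the ring into two fragments of two ring atoms each: C1 with O7, and C5 with C4. Each fragment keeps the bond that held its two atoms in the ring, and each of these bonds rises to a double bond. The fragment from C1 and O7 is `CC(C)(C)[CH:1]=[O:7]`, an aldehyde, with the tert-butyl group and the hydrogen still on C1, which is no longer a stereocentre. The fragment from C5 and C4 is `C[C:5](C)=[C:4]=O`, a ketene: C4 has double bonds to C5 and to its oxygen, and C5 keeps both methyl groups. The drawn structures carry no formal charge on either side, and one molecule gives two. What remains is the height of the saddle point on the way from the ring to the two fragments.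

Each number in a solvent rests on single points at the gas-phase geometries, in electronic energy at B3LYP-D3(BJ)/def2-SVP, and is set against the gas phase; the barrier is counted from the minimum at the reactant end of the path; up to 0.5 kcal/mol counts as about the same. For this cleavage of the ring the calculation finds a barrier of 55.2 kcal/mol in the gas phase. C4 carries its carbonyl oxygen on both sides of the arrow. In the conductor-like model acetonitrile raises the barrier by 1.2 kcal/mol and toluene raises it by 0.8 kcal/mol. In SMD acetonitrile raises the barrier by 1.5 kcal/mol and toluene raises it by 0.7 kcal/mol. The hydrogen on C1 stays on that carbon in the aldehyde. Which of the two continuum models is used, the conductor-like one or SMD, moves the barrier by no more than 0.5 kcal/mol for either solvent. The charges are IAO charges. The labelled atoms are C1, O7, C4 and C5, the atoms of the drawn ring; at them C5-C1 breaks, O7-C4 breaks, and C5-C4 and C1-O7 each rise to a double bond. The labelled atoms bear 0.31 e more charge, whatever its sign, at the transition state than at the reactant end of the path. Take 100 steps computed alike whose labelled atoms bear over 0.10 e more charge, signs aside, at the transition state: acetonitrile in the conductor-like model lowers the barrier in 64 of them, leaves it about the same in 20 and raises it in 16; this step is among the 16 with the higher barrier; in SMD acetonitrile raises this step's barrier.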